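In the reaction `C[N+:2](C)([CH2-:1])[CH2:4][CH2:6]CC#N>>C[N:2](C)[CH3:1].N#CC[CH:6]=[CH2:4]`, the nitrogen N2 bears two methyl groups, the methylene C1 and the methylene C4; N2 carries the formal positive charge and C1 the formal negative charge. As drawn, from left to right, this step is an alpha',beta elimination of a free ammonium ylide over five centres, the ylide carbon taking the beta hydrogen, giving an alkene and a tertiary amine. The reactant `[CH2-:1][N+:2](C)(C)[CH2:4][CH2:6]CC#N` links N2 through C4 to C6, which holds H6 and a methylene group bearing the cyano group. H6 passes from C6 to C1: the H6-C1 bond forms and the H6-C6 bond breaks. The C4-N2 bond also breaks, and C6-C4 rises to a double bond. The products are the amine `C[N:2](C)[CH3:1]`, in which N2 bears three methyl groups, one of them made up of C1 and H6, and the alkene `[CH2:4]=[CH:6]CC#N`, with C4 as its terminal methylene. Neither product carries a formal charge. Each barrier stands above the reactant at its lowest located minimum; the structures are the gas-phase ones throughout, and a solvent model is laid on them in single-point calculations; barriers are told in electronic energy, at B3LYP-D3(BJ)/def2-SVP. For this step the calculation gives a barrier of 6.9 kcal/mol in the gas phase and of 8.7 kcal/mol in a conductor-like polarizable continuum model of toluene, and the shift is +1.8 kcal/mol. In the class as counted, 35 steps, the median shift of the barrier is +3.4 kcal/mol; eight of ten lie between +2.4 kcal/mol and +4.3 kcal/mol; this step, itself counted, lies below that span. For a further step that belongs to this class, the class's rule gives that step's barrier in the conductor-like model of toluene as the one in the gas phase plus 3.4 kcal/mol; the margin that goes with the estimate is 1.0 kcal/mol, the farthest that the span runs from its median; that margin is on the change of medium alone. For the step at hand, 6.9 kcal/mol plus 3.4 kcal/mol gives 10.3 kcal/mol; in the conductor-like model of toluene the calculation finds 8.7 kcal/mol; the gap, 1.6 kcal/mol, lies outside the margin; the barrier in the gas phase, left as it is, lies 1.8 kcal/mol from the value computed in the conductor-like model of toluene.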